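Let us start at the board with what the forecaster could see: the structures, the bonds that change, the level and the medium. It could see no energy, no length and no charge from the calculation. We write the step as `C[Se@@:4]([CH2:2][C:1](Cl)=[CH2:3])=[O:7]>>C[Se:4][O:7][CH2:3][C:1](Cl)=[CH2:2]`.

The step drawn here, read from left to right, is a [2,3]-sigmatropic rearrangement of an allylic sulfoxide or selenoxide (the Mislow-Evans type).

Let us read the left side. Se4 carries a methyl group, O7 and the carbon C2. C2 is joined to C1, C1 bears the chlorine, and C1 is drawn double to the terminal carbon C3. On the right, Se4 keeps the methyl group and O7, O7 sits on C3, and the double bond lies between C1 and C2. So C3-O7 forms and C2-Se4 breaks, while C1-C2 rises to a double bond. C3-C1 drops to a single bond, and Se4-O7 drops to a single bond. The reacting atoms Se4, O7, C3, C1 and C2 form a ring of five atoms at the transition state.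

The forecaster pictured one motion for the two bonds. The forecaster reasoned that a small, preorganized ring should cost less than a stepwise heterolysis. The forecaster thought the carbon-selenium bond would be long and weak to begin with. It argued that a strong carbon-oxygen single bond and a selenium-oxygen single bond would replace that bond and a polar selenium-oxygen double bond. The forecaster inferred a step that should run downhill. The forecaster concluded that the transition state should be early. It expected C2-Se4 to be stretched only moderately. It expected C3-O7 to be still long and only partly formed. From all this the forecaster guessed a barrier and a distance for each of these two bonds.

Now we turn to the calculation, and we need a convention for the board: unless the sentence names something else, read every energy as electronic energy at ωB97M-V/def2-TZVP on geometries from B3LYP-D3(BJ)/def2-SVP in the gas phase and every barrier as measured from the reactant at its lowest located minimum. Across the whole step the calculation has a reaction energy of -14.1 kcal/mol in electronic energy between the reactant and the product, each at its lowest located minimum at ωB97M-V/def2-TZVP//B3LYP-D3(BJ)/def2-SVP in the gas phase. Next we ask how high the climb is. Keeping the structures of the saddle point and of the minima on both sides as B3LYP-D3(BJ)/def2-SVP gave them, the barrier in electronic energy above the reactant at its lowest located minimum in the gas phase is 11.6 kcal/mol at B3LYP-D3(BJ)/def2-SVP, 18.7 kcal/mol at M06-2X/def2-TZVP, 16.0 kcal/mol at PBE0-D3(BJ)/def2-TZVP, 19.5 kcal/mol at ωB97X-D/def2-TZVP and 18.5 kcal/mol at ωB97M-V/def2-TZVP. The blind forecast of 14.0 kcal/mol for the barrier in electronic energy above the reactant at its lowest located minimum at ωB97M-V/def2-TZVP//B3LYP-D3(BJ)/def2-SVP in the gas phase came out 4.5 kcal/mol too low.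

Let us go to the saddle point itself, which has a single imaginary frequency of 283i cm-1. Along the path the bonds change in one stage. Of the stretching of the two forming and breaking bonds in the imaginary mode, C3-O7 makes up 75%, and of the stretching of the two forming and breaking bonds in the imaginary mode, C2-Se4 makes up 25%.

Take the new bond. The path closes with C3-O7 measuring 1.41 Å at the product end of the path. Back at the saddle point we find C3-O7 measuring 2.10 Å at the transition state. The forecast of 2.10 Å for C3-O7 came out exactly right, which counts as a hit.

Now the bond that breaks. The path opens with C2-Se4 measuring 2.02 Å at the reactant end of the path. The saddle point has C2-Se4 measuring 2.49 Å at the transition state. The forecast of 2.32 Å for C2-Se4 came out 0.17 Å too short.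

To say how far each bond has come we need one more convention: by bond order is meant the Wiberg bond order in the IAO basis, by charge the IAO charge, at B3LYP-D3(BJ)/def2-SVP. On selenium we compare Se4 with a charge of 1.10 e at the reactant end of the path with Se4 with a charge of 0.77 e at the transition state. On oxygen we compare O7 with a charge of -0.86 e at the reactant end of the path with O7 with a charge of -0.71 e at the transition state.

The saddle point has a C3-O7 bond order of 0.34 and a C2-Se4 bond order of 0.42. Around the rest of the ring stand a C1-C2 bond order of 1.39, a C3-C1 bond order of 1.49 and an Se4-O7 bond order of 1.18. C3-O7 has covered 33% of the way to its product bond order, and C2-Se4 has covered 47% of the way to its product bond order. On average the two forming and breaking bonds stand at 40% of their change in bond order. The calculation also assigns a synchronicity of 0.83 at the transition state.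

Where, then, does the saddle point stand between the two ends of the path? The blind forecast that the transition state would be early does not hold: the saddle point is central.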